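Take a look at this step with me: `[N-:1]=[N+:7]=[O:8].COC(OC)[C:9](C)=[CH2:5]>>COC(OC)[C@:9]1(C)[N:1]=[N:7][O:8][CH2:5]1`. The forecaster judged the linear molecule on the left to be a sluggish dipole.

The step drawn here, read from left to right, is a 1,3-dipolar cycloaddition of nitrous oxide to an alkene. Partner A is `[N-:1]=[N+:7]=[O:8]`, which bears N1, N7 and O8, and partner B is `[CH2:5]=[C:9](C)C(OC)OC`, which bears C5 and C9.

Now read the drawing with me. C5 is the methylene end of the alkene, and C9 carries the methyl group and the carbon with two methoxy groups. O8 stands at one end of partner A and N1 at the other, with N7 in the middle. Two bonds form: O8-C5 forms and N1-C9 forms, so a ring of five atoms closes. In the same drawing O8-N7 drops to a single bond, and so does C5-C9.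

What would you say before any calculation? The forecaster reasoned that the frontier orbitals of the dipole were low-lying and well separated. It argued that bending the dipole out of its linear shape would cost considerable energy. The forecaster expected a barrier above those of more familiar dipoles. It thought the methyl group and the acetal carbon on C9 would raise the highest occupied orbital of the alkene somewhat. The forecaster judged the acetal a weak donor.

What about the two new bonds? The forecaster reasoned, probably mistakenly, that the terminal oxygen was the electrophilic end of the dipole, a role that in nitrous oxide usually falls to the terminal nitrogen. It expected that oxygen to reach the unsubstituted C5 at the shorter of the two distances. The forecaster expected the nitrogen end to stay further out from C9, because that carbon would carry the methyl and acetal groups and would need to develop partial positive character. And the look of the saddle point? Both forming bonds should still be well beyond their final single-bond lengths, and the dipole should already be bent considerably. The forecaster concluded that the transition state would sit roughly midway along the path.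

Now to the calculation, and to how its energies are to be read: unless the sentence names something else, read every energy as electronic energy with zero-point energy at ωB97M-V/def2-TZVP on geometries from B3LYP-D3(BJ)/def2-SVP in the gas phase and every barrier as measured from the complex of the two partners. How high is the barrier? On the geometries optimised at B3LYP-D3(BJ)/def2-SVP, the saddle point's and those of the minima on both sides, the barrier in electronic energy with zero-point energy above the complex of the two partners in the gas phase comes to 28.7 kcal/mol at B3LYP-D3(BJ)/def2-SVP, 26.6 kcal/mol at B3LYP-D3(BJ)/6-31G(d), 28.7 kcal/mol at PBE0-D3(BJ)/def2-SVP, 32.2 kcal/mol at ωB97X-D/6-311+G(d,p) and 32.6 kcal/mol at ωB97M-V/def2-TZVP. The blind forecast of 26.0 kcal/mol for the barrier in electronic energy with zero-point energy above the complex of the two partners at ωB97M-V/def2-TZVP//B3LYP-D3(BJ)/def2-SVP in the gas phase was 6.6 kcal/mol too low.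

Where does the path end? The step comes out with a -5.6 kcal/mol reaction energy at ωB97M-V/def2-TZVP//B3LYP-D3(BJ)/def2-SVP in the gas phase, in electronic energy with zero-point energy, between the minima at the two ends of the path. How many stages does the climb have? The path has a single stage.

Turn now to the geometry of the saddle point. On the oxygen side, the optimised structure has an O8-C5 distance of 2.06 Å at the transition state. The forecast of 2.05 Å for O8-C5 was 0.01 Å too short, which counts as a hit. On the nitrogen side, the same structure has an N1-C9 distance of 2.03 Å. The forecast of 2.35 Å for N1-C9 was 0.32 Å too long. For comparison, the closed ring has an O8-C5 distance of 1.44 Å at the product end of the path and an N1-C9 distance of 1.49 Å.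

By bond order is meant the Wiberg bond order in the IAO basis, by charge the IAO charge, at B3LYP-D3(BJ)/def2-SVP. Which frontier orbitals face each other across the narrower gap? The calculation has the HOMO of partner B at -7.0 eV at B3LYP-D3(BJ)/def2-SVP and the LUMO of partner A at -0.5 eV at B3LYP-D3(BJ)/def2-SVP. The gap from the HOMO of partner B to the LUMO of partner A at B3LYP-D3(BJ)/def2-SVP, 6.5 eV, is smaller than the gap from the HOMO of partner A to the LUMO of partner B at B3LYP-D3(BJ)/def2-SVP, 9.6 eV. Now trace the charge: partner B has given up 0.16 e of charge at the transition state, and partner A has taken up 0.16 e of charge at the transition state.

How far have the new bonds come? The saddle point shows a bond order of 0.35 for O8-C5 at the transition state and a bond order of 0.41 for N1-C9. Inside the partners, the same structure has a bond order of 1.39 for O8-N7, a bond order of 1.46 for C5-C9 and a bond order of 2.09 for N1-N7. O8-C5 has made 38% of its change in bond order, and N1-C9 has made 43% of its change in bond order. The two forming bonds have made 41% of their change in bond order on average. The blind forecast that the transition state would be central holds: this is a central transition state.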